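`N[c:1]1[cH:4][nH][o:6][c:7]1=[O:9]`

Two bonds carry this step: C4-O6 forms and C7-O6 breaks. In the starting ring `N[c:1]1[cH:4][nH][o:6][c:7]1=[O:9]`, O6 sits between the ring nitrogen and the carbonyl carbon C7. O6 lets go of C7 and attaches to C4, the ring carbon on the other side of that nitrogen. The five-membered ring is gone at the end. What remains is a three-membered ring of C4, nitrogen and O6, hanging from C1, and C1 now carries a ketene unit through C7 and O9, as drawn in `N[C:1]([CH:4]1N[O:6]1)=[C:7]=[O:9]`. The reacting atoms C1, C4, O6 and C7 form a ring of four atoms at the transition state.

The pair differs in one group. C1 bears an amino group in one member and a hydroxy group in the other, `O[c:1]1[cH:4][nH][o:6][c:7]1=[O:9]`. C1 itself is bonded to the same atoms on both sides of the arrow. It is the direct neighbour of C4, where the new bond arrives, and of C7, where the old bond leaves. The varied group therefore sits next to both reacting carbons.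

That leaves several questions open. How high is the climb for such a ring contraction, and what does the swap at C1 do to it? Which of the two bonds has come further at the top? Where does each member end in energy?

A word on conventions comes before the energies: unless something else is named, an energy here is an electronic energy at ωB97M-V/def2-TZVP on geometries from B3LYP-D3(BJ)/def2-SVP in the gas phase, and a barrier is counted from the minimum at the reactant end of the path. For the barrier the calculation gives a clear statement: from the amino member to the hydroxy member the barrier in electronic energy above the minimum at the reactant end of the path at ωB97M-V/def2-TZVP//B3LYP-D3(BJ)/def2-SVP in the gas phase goes up by 3.2 kcal/mol, from 84.2 kcal/mol to 87.4 kcal/mol.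

Now the transition states, and for these bond orders are Wiberg bond orders in the IAO basis, at B3LYP-D3(BJ)/def2-SVP. The bond to ask about is C7-O6, set against its partner C4-O6. The calculation finds that at the transition state of the amino member, C4-O6 is less advanced than C7-O6. Turning to the other ring, C7-O6 is further along than C4-O6 at the transition state of the hydroxy member. How do the two saddle points compare bond by bond? By the calculation, the two members are about the same in the mean share of their change in bond order that the two forming and breaking bonds have made, the share of its change in bond order that C4-O6 has made, the share of its change in bond order that C7-O6 has made and the synchronicity, all at the transition state. As for the place on the path, the transition state is central in both members.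

What is left is the end point, the small ring with its ketene arm. There the calculation finds that the reaction energy in electronic energy between the minima at the two ends of the path at ωB97M-V/def2-TZVP//B3LYP-D3(BJ)/def2-SVP in the gas phase for the hydroxy member, 55.7 kcal/mol, is higher than that for the amino member, 51.3 kcal/mol.

One more look concerns the energies from the method that supplied the geometries. It gives a barrier of 85.8 kcal/mol in electronic energy above the minimum at the reactant end of the path at B3LYP-D3(BJ)/def2-SVP in the gas phase for the amino member. The same method gives a barrier of 88.3 kcal/mol in electronic energy above the minimum at the reactant end of the path at B3LYP-D3(BJ)/def2-SVP in the gas phase for the hydroxy member.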